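`C/[CH:4]=[NH+:6]\[CH-:5]N.N[CH:2](N)N`

Three amino groups sit on C2, one amino group sits on C5, and a methyl group sits on C4: `C/[CH:4]=[NH+:6]\[CH-:5]N.N[CH:2](N)N>>C[CH2:4][NH:6][CH:5](N)[C:2](N)(N)N`. The steps of one class all share one pattern of changing bonds between the same elements; in this step a carbon-carbon bond forms, a carbon-hydrogen bond forms, a carbon-hydrogen bond breaks and a carbon-nitrogen double bond becomes a single bond; the members are steps that start from two molecules, taken from a public data set and computed anew. For the class it counts which bonds change and which of them share an atom, nothing else in the molecules; no member has more than 10 non-hydrogen atoms.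

What are the two molecules? The first has the chain C4, N6, C5 at its core, with a methyl group at C4 and an amino group at C5. C4 carries one hydrogen and a double bond to N6. N6 carries one hydrogen and a positive formal charge, and C5 carries one hydrogen and a negative formal charge, which leaves the molecule with no net charge. The second molecule is triaminomethane: its carbon, C2, carries three amino groups and the single hydrogen H2.

Which bonds change, and between which atoms? Two bonds form: C2-C5 joins the two molecules, and C4-H2 places H2 on C4. C2-H2 breaks, and C4-N6 drops to a single bond.

What is new in the product? It carries no formal charge. N6 is an amine nitrogen bearing an ethyl group, whose methylene carbon is C4. C2 has no hydrogen left, and its fourth bond goes to C5, which bears an amino group and one hydrogen.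

Electronic energies in the gas phase, barriers from the separated molecules; both levels on geometries from B3LYP-D3(BJ)/def2-SVP. This step's barrier reads 28.6 kcal/mol at B3LYP/def2-SVP and 20.6 kcal/mol at B3LYP-D3(BJ)/def2-SVP, a move by -8.0 kcal/mol. That move has a median of -5.6 kcal/mol in its class (78 steps computed alike) and runs from -7.5 kcal/mol to -4.2 kcal/mol in eight of ten: this step lies under the lower end of that span. For a next step of this class computed alike, add the class's median to its barrier at B3LYP/def2-SVP and allow 1.9 kcal/mol either way for the barrier at B3LYP-D3(BJ)/def2-SVP: the sum lay that near in eight of ten or more of the steps counted. On this step itself the barrier at B3LYP/def2-SVP lies 8.0 kcal/mol from the one at B3LYP-D3(BJ)/def2-SVP; the median added brings it to 23.0 kcal/mol, 2.4 kcal/mol away: outside the allowance. The 78 steps counted include this step.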